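`CCC[C@@H:4]([CH2:6][CH:1]=[CH2:5])[CH:3]=[CH2:8]>>CCC/[CH:4]=[CH:3]/[CH2:8][CH2:5][CH:1]=[CH2:6]`

`c1ccc(O[C@H:4]([CH2:6][CH:1]=[CH2:5])[CH:3]=[CH2:8])cc1>>c1ccc(O/[CH:4]=[CH:3]/[CH2:8][CH2:5][CH:1]=[CH2:6])cc1`

As drawn, from left to right, either reaction is a Cope rearrangement.

What stays the same in both reactions is the six-carbon backbone: C5, C1, C6, C4, C3 and C8 in a row, with a double bond at each end, C5-C1 and C3-C8. The propyl member and the phenoxy member are both built on this chain, and in each of them C4 is a stereocentre carrying one hydrogen. In both reactions one carbon-carbon bond forms, C5-C8, joining the two end carbons of the chain, and one breaks, C6-C4, in its middle. C5-C1 and C3-C8 each drop to a single bond, while C1-C6 and C4-C3 each rise to a double bond.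

The one group that is changed sits on C4, an atom of the bond that breaks. In the propyl member, C4 carries a straight three-carbon chain; in the phenoxy member, it carries an oxygen, and that oxygen carries a benzene ring. Each product is again a diene, with a terminal double bond at C1-C6 and an internal trans double bond at C4-C3, and with C8 and C5 as two methylene groups between them. The propyl member gives an open nine-carbon diene. In the phenoxy member's product, the oxygen stands directly on the C4-C3 double bond.

Every barrier below is an electronic energy in the gas phase; a gap is called only where it is larger than 1.0 kcal/mol; the zero of both barriers is the reactant at its lowest located minimum; each structure is the one optimised at B3LYP-D3(BJ)/def2-SVP, whatever the level of its energy.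

At B3LYP-D3(BJ)/def2-SVP the calculation gives 31.6 kcal/mol for the propyl member and 31.8 kcal/mol for the phenoxy member; with 0.2 kcal/mol between the two, the barriers are too close to call.

At ωB97M-V/def2-TZVP the barrier is 37.7 kcal/mol for the propyl member and 39.0 kcal/mol for the phenoxy member; the propyl member's is the lower by 1.3 kcal/mol.

Set against B3LYP-D3(BJ)/def2-SVP, ωB97M-V/def2-TZVP moves the propyl member's barrier by +6.1 kcal/mol and the phenoxy member's by +7.2 kcal/mol; with its sign, as the phenoxy member's barrier less the propyl member's, the gap reads +0.2 kcal/mol and then +1.3 kcal/mol: a move of 1.1 kcal/mol.

With 249 pairs of 192 reactions of this class counted, a barrier's move has a median size of 7.7 kcal/mol, a gap's move one of 0.7 kcal/mol, and eight of ten gaps move by no more than 1.4 kcal/mol; among the 150 pairs with a called gap at B3LYP-D3(BJ)/def2-SVP the order is the same at ωB97M-V/def2-TZVP for 126, the other way round for none and too close to call for 24; the count holds this pair too.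

If a further pair of this class is in question, the gap at ωB97M-V/def2-TZVP is estimated as the gap at B3LYP-D3(BJ)/def2-SVP, plus or minus 1.4 kcal/mol in eight cases of ten; a barrier by itself moves by 7.7 kcal/mol in the median, at least twice as far as a gap (0.7 kcal/mol); the 1.4 kcal/mol comes from the spread of the gaps' moves and holds nothing of the error of either level.

The gap of this pair moves by 1.1 kcal/mol, which lies within the 1.4 kcal/mol of eight in ten; at B3LYP-D3(BJ)/def2-SVP the two are too close to call; at ωB97M-V/def2-TZVP the propyl member has the lower barrier.

How often such an estimate holds was counted on some computed cases of the class; for further cases it may hold less often.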